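Colleagues, here is the step as we have it on the board: `C[N:3](C)CC1CC1.C[CH2:8][F:4]>>C[N+:3](C)(CC1CC1)[CH2:8]C.[F-:4]`. The forecaster thought at once that fluoride would be a poor leaving group. As drawn, from left to right, this step is a Menshutkin reaction (an amine with an alkyl halide). Let us read the drawing slowly. On the left, N3 carries two methyl groups and a cyclopropylmethyl arm, and C8 is a methylene carbon that carries a methyl group and F4. N3-C8 forms and C8-F4 breaks. On the right, the nitrogen carries four carbon groups and a formal positive charge, and fluoride stands alone with a formal negative charge. Partner A is `C[N:3](C)CC1CC1`, which bears N3, and partner B is `C[CH2:8][F:4]`, which bears F4 and C8.

Now we go back to the forecaster's line of thought. It reasoned that the carbon-fluorine bond would be strong and that a small, hard anion would be only moderately stabilised by the medium. The forecaster concluded that fluoride would depart reluctantly and that this reluctance would weigh heavily on the barrier. It reasoned that the arm on N3 and the methyl group on C8 would each nudge the barrier up slightly. The forecaster guessed a single figure for the barrier from these thoughts. The forecaster reasoned that the same reluctance would put the transition state late. It pictured N3-C8 well on its way to forming and C8-F4 considerably stretched at that point, and it guessed a length for each.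

Now we put the questions to the calculation, one at a time. What sort of point are we looking at? The saddle point on this path has a single imaginary frequency of 502i cm-1. Watching that mode, we see that N3-C8 makes up 46% of the stretching of the two forming and breaking bonds in the imaginary mode, and C8-F4 makes up 54% of the stretching of the two forming and breaking bonds in the imaginary mode.

Take the bond that must break. The optimised structures have C8-F4 measuring 1.42 Å at the reactant end of the path and C8-F4 measuring 1.92 Å at the transition state. The forecast of 1.95 Å for C8-F4 came out 0.03 Å too long, which counts as a hit. Now the bond that must form. The calculation has N3-C8 measuring 2.15 Å and N3-C8 measuring 1.53 Å at the product end of the path. The blind forecast of 2.05 Å for N3-C8 at the transition state came out 0.10 Å too short, which counts as a hit.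

How far has each bond come? The charges are IAO charges and the bond orders are of Wiberg's kind, in the IAO basis. At the saddle point we find a bond order of 0.37 for N3-C8 at the transition state and a bond order of 0.36 for C8-F4. Measured against the two ends of the path, N3-C8 has covered 40% of the way to its product bond order, and C8-F4 has covered 58% of the way to its product bond order. For the pair, the two forming and breaking bonds have made 49% of their change in bond order on average. The same comparison yields a synchronicity of 0.82 at the transition state. On the overall look of the saddle point, the blind forecast that the transition state would be late does not hold: the transition state is central. Along the path the bonds change in one stage.

Where does the charge go on the way there? The fluorine has -0.39 e on F4 at the reactant end of the path and -0.73 e on F4 at the transition state. The nitrogen has -0.25 e on N3 at the reactant end of the path and -0.13 e on N3 at the transition state. Between the two molecules, partner A has given up 0.30 e of charge at the transition state, and partner B has taken up 0.30 e of charge at the transition state.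

Energy comes last, and the board needs its convention first. What follows is electronic energy at B3LYP-D3(BJ)/ma-def2-SVP (with p functions on hydrogen) in a conductor-like polarizable continuum model of acetonitrile wherever nothing else is named, with each barrier counted from the separated molecules; the geometries were optimised in that medium too. Turning to the frontier orbitals, the gap from the HOMO of partner A to the LUMO of partner B, 6.3 eV, is smaller than the gap from the HOMO of partner B to the LUMO of partner A, 9.5 eV. Comparing the two sides of the step, we write down a reaction energy of -7.2 kcal/mol in electronic energy between the separate, relaxed molecules of the two sides at B3LYP-D3(BJ)/ma-def2-SVP (with p functions on hydrogen) in a conductor-like polarizable continuum model of acetonitrile. And the saddle point itself? We pull it apart into its two distorted partners and set the terms side by side on the board. The 1.0 kcal/mol of electronic energy to distort partner A, the 34.1 kcal/mol of electronic energy to distort partner B and the electronic interaction energy of -16.4 kcal/mol between them add up to the barrier of 18.7 kcal/mol in electronic energy above the separated molecules at B3LYP-D3(BJ)/ma-def2-SVP (with p functions on hydrogen) in a conductor-like polarizable continuum model of acetonitrile. The blind forecast of 30.0 kcal/mol for the barrier in electronic energy above the separated molecules at B3LYP-D3(BJ)/ma-def2-SVP (with p functions on hydrogen) in a conductor-like polarizable continuum model of acetonitrile came out 11.3 kcal/mol too high.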